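Look first at what sits on the reacting atoms: `CC(C)/[CH:4]=[S+:2]/[O-:3].C/[CH:1]=[CH:9]\C=O>>CC(C)[C@H:4]1[S:2][O:3][C@@H:1](C)[C@H:9]1C=O`.

As drawn, from left to right, this step is a 1,3-dipolar cycloaddition of a sulfine (a thiocarbonyl oxide) to an alkene. This sulfine has two forms, and this step starts from the one with the larger group on carbon across from the oxygen; its barrier and reaction energy count from that form alone.

On the sulfine, C4 carries an isopropyl group and one hydrogen and is double-bonded to S2. S2 bears the formal plus charge, and O3, bonded to S2 alone, bears the formal minus charge. On the alkene, C1 carries a methyl group and one hydrogen, while C9 carries a formyl group and one hydrogen. The methyl and formyl groups are drawn cis across the double bond C9-C1.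

Two bonds form. C4-C9 joins the sulfine carbon to the alkene carbon with the formyl group, and O3-C1 joins the sulfine oxygen to the alkene carbon with the methyl group. C4-S2 drops to a single bond, and C9-C1 drops to a single bond. The product is a five-membered ring of C4, S2, O3, C1 and C9, and S2 and O3 are drawn neutral in it. The product carries stereo marks at C4, C1 and C9.

A solvent model enters by single points alone, on the geometries optimised in the gas phase; as its zero a barrier has the separated molecules; the barriers told here are electronic energies, all at B3LYP-D3(BJ)/def2-SVP. This step has a barrier of 3.2 kcal/mol in the gas phase and one of 5.5 kcal/mol in a conductor-like polarizable continuum model of acetonitrile, a shift of +2.3 kcal/mol with the change of medium. Among the steps counted for the class, 492 in all, the shifts centre on a median of +2.5 kcal/mol, with eight of ten inside +1.2 kcal/mol to +3.6 kcal/mol; this step is one of the counted; it lies within that span. As for a further step of this class, add 2.5 kcal/mol to the value in the gas phase, and the result estimates that step's barrier in the conductor-like model of acetonitrile; that estimate has a margin of 1.3 kcal/mol (so far does the span reach from its median); the margin tells how well the one medium's barrier can stand in for the other's, nothing on the continuum model's accuracy; with 1.3 kcal/mol of margin on 2.5 kcal/mol, eight cases of ten share the sign of the shift, while its size runs from +1.2 kcal/mol to +3.6 kcal/mol. Worked through for this step, 3.2 kcal/mol plus 2.5 kcal/mol equals 5.7 kcal/mol, beside 5.5 kcal/mol computed in the conductor-like model of acetonitrile, and that leaves 0.2 kcal/mol, inside the margin; had nothing been added, 2.3 kcal/mol would lie between the two. The def2-SVP basis is too small for the bonds of oxidised sulfur. This step's gas-phase barrier is better taken from ωB97M-V/def2-TZVP, which on the same geometries gives 13.9 kcal/mol.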